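The step as drawn is `C=C/[C:7](C(C)(C)C)=[CH:1]\[CH:6]=[CH:8]/[CH3:9]>>C=C[C@@H:7](C(C)(C)C)/[CH:1]=[CH:6]\[CH:8]=[CH2:9]`. On C7 sit a tert-butyl group and a vinyl group, and a drawn double bond joins C7 to C1. C1, C6 and C8 each carry one hydrogen. The chain of five carbons runs C7, C1, C6, C8, C9 and ends in a methyl group at C9, which holds H9.

What has to change? H9 leaves C9 and arrives at C7, the carbon that bears the two groups: H9-C7 forms and H9-C9 breaks. C1-C7 drops to a single bond, C8-C6 drops to a single bond, C6-C1 rises to a double bond and C9-C8 rises to a double bond. The drawn product has H9, the tert-butyl group, the vinyl group and C1 on C7, and C9 is now a methylene end.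

As drawn, from left to right, this step is a [1,5]-sigmatropic hydrogen shift.

The saddle point and the minima on both sides were optimised at B3LYP-D3(BJ)/def2-SVP, and each other level is a single point on those structures. How high is the barrier for H9, and what number does each level put on it? The level is B3LYP-D3(BJ)/def2-SVP in the gas phase, the energies are given in electronic energy and a barrier is counted from the reactant at its lowest located minimum, unless something else is named. In the calculation, the passage of H9 from C9 to C7 meets a barrier of 39.1 kcal/mol in electronic energy above the reactant at its lowest located minimum at B3LYP-D3(BJ)/def2-SVP in the gas phase.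

What do the single points give? A change of basis set alone brings a barrier of 40.8 kcal/mol in electronic energy above the reactant at its lowest located minimum at B3LYP-D3(BJ)/6-31G(d)//B3LYP-D3(BJ)/def2-SVP in the gas phase. On that basis set, a change of functional brings a barrier of 42.1 kcal/mol in electronic energy above the reactant at its lowest located minimum at M06-2X/6-31G(d)//B3LYP-D3(BJ)/def2-SVP in the gas phase. The next single point has a barrier of 41.9 kcal/mol in electronic energy above the reactant at its lowest located minimum at ωB97M-V/def2-TZVP//B3LYP-D3(BJ)/def2-SVP in the gas phase. The last one has a barrier of 41.2 kcal/mol in electronic energy above the reactant at its lowest located minimum at ωB97X-D/6-311+G(d,p)//B3LYP-D3(BJ)/def2-SVP in the gas phase.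

What energy separates the two minima? The optimised structures themselves give a reaction energy that comes to 4.8 kcal/mol in electronic energy between the reactant and the product, each at its lowest located minimum at B3LYP-D3(BJ)/def2-SVP in the gas phase. The change of basis set alone brings a reaction energy that comes to 5.7 kcal/mol in electronic energy between the reactant and the product, each at its lowest located minimum at B3LYP-D3(BJ)/6-31G(d)//B3LYP-D3(BJ)/def2-SVP in the gas phase. The change of functional on that basis set brings a reaction energy that comes to 4.7 kcal/mol in electronic energy between the reactant and the product, each at its lowest located minimum at M06-2X/6-31G(d)//B3LYP-D3(BJ)/def2-SVP in the gas phase. The next single point has a reaction energy that comes to 3.0 kcal/mol in electronic energy between the reactant and the product, each at its lowest located minimum at ωB97M-V/def2-TZVP//B3LYP-D3(BJ)/def2-SVP in the gas phase. The last one has a reaction energy that comes to 2.8 kcal/mol in electronic energy between the reactant and the product, each at its lowest located minimum at ωB97X-D/6-311+G(d,p)//B3LYP-D3(BJ)/def2-SVP in the gas phase.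

How far does each barrier stand from the one on the optimised structures' own level? For the change of basis set, with B3LYP-D3(BJ)/def2-SVP as the reference, B3LYP-D3(BJ)/6-31G(d)//B3LYP-D3(BJ)/def2-SVP gives a barrier, counted from the reactant at its lowest located minimum, that is 1.7 kcal/mol higher, in electronic energy in the gas phase. For the change of functional on that basis set, with B3LYP-D3(BJ)/def2-SVP as the reference, M06-2X/6-31G(d)//B3LYP-D3(BJ)/def2-SVP gives a barrier, counted from the reactant at its lowest located minimum, that is 3.0 kcal/mol higher, in electronic energy in the gas phase. For the next single point, with B3LYP-D3(BJ)/def2-SVP as the reference, ωB97M-V/def2-TZVP//B3LYP-D3(BJ)/def2-SVP gives a barrier, counted from the reactant at its lowest located minimum, that is 2.8 kcal/mol higher, in electronic energy in the gas phase. For the last one, with B3LYP-D3(BJ)/def2-SVP as the reference, ωB97X-D/6-311+G(d,p)//B3LYP-D3(BJ)/def2-SVP gives a barrier, counted from the reactant at its lowest located minimum, that is 2.1 kcal/mol higher, in electronic energy in the gas phase.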